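Start with the drawing: `CS[C:8](=[S:2])[O:5][c:1]1cccc(Br)c1>>CS[C:8]([S:2][c:1]1cccc(Br)c1)=[O:5]`. On the left side, C8 carries a methylthio group, a double bond to S2 and a single bond to O5. O5 links C8 to C1, a carbon of a benzene ring. That ring has a bromine in the meta position to C1, and both ring carbons next to C1 carry hydrogen. So the reacting carbon is a ring carbon, and the atoms it deals with are the oxygen it holds and the sulfur it has to reach.

The step drawn here, read from left to right, is a 1,3 shift of an aryl group from oxygen to sulfur in O-aryl thiono compounds.

Now the bookkeeping, as any chemist would do it from the two structures. C1-S2 forms and C1-O5 breaks. Around C8, O5-C8 rises to a double bond and C8-S2 drops to a single bond. The methylthio group stays on C8 on both sides of the arrow, and the bromine keeps its place on the ring.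

To keep the terms straight, by bond order is meant the Wiberg bond order in the IAO basis, by charge the IAO charge, at B3LYP-D3(BJ)/def2-SVP.

That leaves several open points. How long are the two bonds at C1 in the saddle point? How far has each one come? What happens at C8 meanwhile? Which atom gives electrons as C1 changes partners? And how high is the climb?

The optimised saddle point has C1-S2 at 2.31 Å and C1-O5 at 1.86 Å at the transition state. For comparison, the two ends of the path offer a C1-O5 distance of 1.39 Å at the reactant end of the path and a C1-S2 distance of 1.79 Å at the product end of the path. Back at the saddle point, the bonds at C1 carry a bond order of 0.53 for C1-S2 at the transition state and a bond order of 0.43 for C1-O5. Put as progress, C1-S2 has covered 51% of the way to its product bond order, and C1-O5 has covered 55% of the way to its product bond order.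

Which of the two has come further? C1-O5 and C1-S2 are about equally far along at the transition state. Where does the structure lie between the two ends? The saddle point is central, and along the path the bonds change in one stage.

The pair at C8 comes next, and the saddle point shows a bond order of 1.42 for O5-C8 at the transition state and a bond order of 1.32 for C8-S2.

For the electrons, the two heteroatoms are the place to look. The oxygen shows a charge of -0.29 e on O5 at the reactant end of the path and then a charge of -0.37 e on O5 at the transition state. The sulfur shows a charge of -0.15 e on S2 at the reactant end of the path and then a charge of -0.04 e on S2 at the transition state.

What remains is the height of the climb and where the step ends. Here energies are given in electronic energy at ωB97X-D/def2-TZVP//B3LYP-D3(BJ)/def2-SVP in the gas phase and a barrier is counted from the reactant at its lowest located minimum, unless something else is named. For this step the calculation gives a 41.6 kcal/mol barrier at ωB97X-D/def2-TZVP//B3LYP-D3(BJ)/def2-SVP in the gas phase, in electronic energy, above the reactant at its lowest located minimum. At the other end of the step stands a reaction energy of -15.4 kcal/mol at ωB97X-D/def2-TZVP//B3LYP-D3(BJ)/def2-SVP in the gas phase, in electronic energy, between the reactant and the product, each at its lowest located minimum.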